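How high is the barrier of this step, and from where and at what level is it counted?

In `CCC/[C:7](C)=[S+:5]/[O-:3]` C7 bears a propyl and a methyl group and is joined to S5, which bears O3; in `C[C:4]#[C:2]Br` C2 bears the bromine and C4 bears a methyl group. The product is `CCC[C@:7]1(C)[S:5][O:3][C:2](Br)=[C:4]1C`. C7-C4 and O3-C2 are the new bonds, and they close a ring of five atoms through C7, S5, O3, C2 and C4. C7-S5 drops to a single bond, and the bromine and the methyl group stay on C2 and C4 of a ring double bond.

As drawn, from left to right, this step is a 1,3-dipolar cycloaddition of a sulfine (a thiocarbonyl oxide) to an alkyne.

From these structures the forecaster reasoned that C7 would become a quaternary centre and that this would raise the energy of the transition state. The forecaster judged the internal alkyne to be a weak partner, and it reasoned that alkynes should react less readily than alkenes because of a stiffer pi system. The forecaster expected a barrier higher than in simple nitrone or azide cycloadditions. For the reaction energy, the forecaster expected two new sigma bonds to replace the alkyne pi bond and the double-bond character between carbon and sulfur. It reasoned that the loss of the separated charges in the sulfine should help. It argued that the weak sulfur-oxygen single bond in the ring and the quaternary centre should take some of that gain back. The forecaster concluded that the step should be moderately downhill, and it expected less gain than from a cycloaddition forming an all-carbon ring.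

With the structures read, the energies come next. Unless something else is named, an energy here is an electronic energy at ωB97M-V/def2-TZVP on geometries from B3LYP-D3(BJ)/def2-SVP in the gas phase, and a barrier is counted from the separated molecules. The calculation gives a barrier of 27.1 kcal/mol in electronic energy above the separated molecules at ωB97M-V/def2-TZVP//B3LYP-D3(BJ)/def2-SVP in the gas phase. Concerning the barrier, the blind forecast of 24.0 kcal/mol for the barrier in electronic energy above the separated molecules at ωB97M-V/def2-TZVP//B3LYP-D3(BJ)/def2-SVP in the gas phase lies 3.1 kcal/mol under the calculated value.

The same saddle point also carries a barrier of 30.3 kcal/mol in electronic energy above the complex of the two partners at ωB97M-V/def2-TZVP//B3LYP-D3(BJ)/def2-SVP in the gas phase. Counted from the complex of the two partners the barrier in electronic energy at B3LYP-D3(BJ)/def2-SVP in the gas phase is 4.8 kcal/mol higher than counted from the separated molecules. Keep basis-set superposition in mind: with a double-zeta basis, partners that sit close use each other's basis functions, so the complex and the saddle point both come out a few kcal/mol too low relative to the separated molecules.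

Next comes the level of theory, with the geometries left as they are. The barrier in electronic energy above the separated molecules in the gas phase, always with the saddle point and the minima on both sides as optimised at B3LYP-D3(BJ)/def2-SVP, comes to 17.8 kcal/mol at B3LYP-D3(BJ)/def2-SVP, 16.8 kcal/mol at B3LYP-D3(BJ)/6-31G(d), 24.8 kcal/mol at B3LYP-D3(BJ)/def2-TZVP, 23.3 kcal/mol at ωB97X-D/def2-SVP and 27.1 kcal/mol at ωB97M-V/def2-TZVP. Three shifts are taken against the level of the geometries. In electronic energy in the gas phase, the change from B3LYP-D3(BJ)/def2-SVP to B3LYP-D3(BJ)/6-31G(d)//B3LYP-D3(BJ)/def2-SVP moves the barrier, counted from the separated molecules, by 0.9 kcal/mol, which counts as about the same. Next, in electronic energy in the gas phase, the change from B3LYP-D3(BJ)/def2-SVP to B3LYP-D3(BJ)/def2-TZVP//B3LYP-D3(BJ)/def2-SVP raises the barrier, counted from the separated molecules, by 7.0 kcal/mol. Finally, in electronic energy in the gas phase, the change from B3LYP-D3(BJ)/def2-SVP to ωB97X-D/def2-SVP//B3LYP-D3(BJ)/def2-SVP raises the barrier, counted from the separated molecules, by 5.6 kcal/mol.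

What remains is where the step leads. The path closes with a -54.9 kcal/mol reaction energy in electronic energy between the minima at the two ends of the path at B3LYP-D3(BJ)/def2-SVP in the gas phase. The step has a -46.8 kcal/mol reaction energy in electronic energy between the minima at the two ends of the path at ωB97M-V/def2-TZVP//B3LYP-D3(BJ)/def2-SVP in the gas phase. The step also has a -51.1 kcal/mol reaction energy in electronic energy between the separate, relaxed molecules of the two sides at ωB97M-V/def2-TZVP//B3LYP-D3(BJ)/def2-SVP in the gas phase. The blind forecast of -28.0 kcal/mol for the reaction energy in electronic energy between the separate, relaxed molecules of the two sides at ωB97M-V/def2-TZVP//B3LYP-D3(BJ)/def2-SVP in the gas phase lies 23.1 kcal/mol over the calculated value.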